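What does peracetic acid do to this fluorinated quinone, and how high is the barrier?

Start from the drawing and from what sits on the atoms that react: `O=C1C=C(F)C(=O)[CH:5]=[CH:9]1.C[C:6](=[O:8])[O:3][OH:2]>>O=C1C=C(F)C(=O)[C@@H:5]2[C@H:9]1[O:2]2.C[C:6]([OH:8])=[O:3]`. As drawn, from left to right, this step is an epoxidation of an alkene by a peracid (the Prilezhaev reaction).

The quinone `O=C1C=C(F)C(=O)[CH:5]=[CH:9]1` is a six-membered carbon ring with two carbonyl groups and two carbon-carbon double bonds. C5 and C9 are the two ends of one of those double bonds. Each bears one hydrogen, and each is bonded to a ring carbonyl carbon, so a carbonyl group stands right beside both ends. The fluorine stands on the other double bond, on the ring carbon bonded to the carbonyl carbon beside C5; it is on neither C5 nor C9. The partner `C[C:6](=[O:8])[O:3][OH:2]` is peracetic acid. Its C6 carries a methyl group, the doubly bonded O8 and the singly bonded O3; O3 is joined to O2, and O2 holds H2.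

Now the changes. O2 passes from the peracid to the ring: the O2-O3 bond breaks, the O2-H2 bond breaks, and the new bonds C9-O2 and C5-O2 form, while C9-C5 drops to a single bond. H2 goes to O8 through the new H2-O8 bond; C6-O8 drops to a single bond and O3-C6 rises to a double bond.

What is new in `O=C1C(F)=CC(=O)[C@@H:9]2[O:2][C@H:5]12` is a three-membered ring of C5, C9 and O2, fused to the six-membered ring, with C5 and C9 each now bearing a hydrogen and the epoxide oxygen. The other product, `CC(=O)O`, is acetic acid.

The geometries come from B3LYP-D3(BJ)/def2-SVP; the barriers, electronic energies in the gas phase, count from the separated molecules. Between B3LYP-D3(BJ)/def2-SVP and ωB97M-V/def2-TZVP this step's barrier moves by +12.2 kcal/mol: from 17.7 kcal/mol to 29.9 kcal/mol. That move has a median of +12.4 kcal/mol in its class (149 steps computed alike) and runs from +10.9 kcal/mol to +13.4 kcal/mol in eight of ten: this step lies inside that span. What to allow for on a next step of this class computed alike: 1.5 kcal/mol around the barrier at B3LYP-D3(BJ)/def2-SVP with the class's median added, as in eight of ten or more of these steps. This step's own sum, 30.1 kcal/mol, misses its barrier at ωB97M-V/def2-TZVP by 0.2 kcal/mol: within the allowance.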